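`CC(C)CC[C:7]1(F)[N:1]=[N:6]1>>CC(C)CC[C:7]F.[N:1]#[N:6]`

`CN(C)C(=O)C[C:7]1([F:8])[N:1]=[N:6]1>>CN(C)C(=O)C[C:7][F:8].[N:1]#[N:6]`

Taken from left to right as drawn, the one reaction is a loss of dinitrogen from a diazirine to a carbene and so is the other.

One group is swapped between the two structures: an isobutyl group in the isobutyl member, a dimethylcarbamoyl group in the dimethylcarbamoyl member. On the left-hand side of each reaction stands a single molecule with a three-membered ring of one carbon and two nitrogens, the carbon also bearing a fluorine and a methylene. On the right-hand side stand two separate molecules, the carbene and dinitrogen. For both members, C7-N1 and C7-N6 are gone on the right-hand side, and with them the ring. N1 and N6, joined by a double bond on the left, are joined by a triple bond on the right. C7 keeps two bonds in the carbene, one to fluorine and one to the methylene. The changed group stands on that methylene on both sides, one atom removed from C7 and absent from the dinitrogen. In the dimethylcarbamoyl member the methylene is bonded to the group's carbonyl carbon, which carries the oxygen and the dimethylamino nitrogen. In the isobutyl member it is bonded to the group's own methylene, which ends in a branching carbon with two methyl ends.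

Which member has the lower, that is the more negative, reaction energy is said only for differences above 1.0 kcal/mol; for both members the reaction energy is taken between the separate, relaxed molecules of the two sides, right-hand side less left-hand side; the structures of reactants and products were optimised once, at B3LYP-D3(BJ)/def2-SVP, and both levels use them; the four reaction energies are electronic energies, computed for the gas phase.

At B3LYP/def2-SVP the reaction energy of the isobutyl member is 11.3 kcal/mol and that of the dimethylcarbamoyl member 9.8 kcal/mol; the dimethylcarbamoyl member's reaction energy is the lower of the two, by 1.5 kcal/mol.

The reaction energies at B3LYP-D3(BJ)/def2-SVP are 14.2 kcal/mol (the isobutyl member) and 13.1 kcal/mol (the dimethylcarbamoyl member); the difference comes to 1.1 kcal/mol, and the lower value belongs to the dimethylcarbamoyl member.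

The difference, the dimethylcarbamoyl member's reaction energy less the isobutyl member's, is itself a reaction energy: that of a formal exchange, the dimethylcarbamoyl member's reaction run forwards and the isobutyl member's run backwards.

From B3LYP/def2-SVP to B3LYP-D3(BJ)/def2-SVP, +2.9 kcal/mol is the shift of the isobutyl member's reaction energy and +3.3 kcal/mol that of the dimethylcarbamoyl member's; the difference between the two changes by 0.4 kcal/mol, from -1.5 kcal/mol to -1.1 kcal/mol.

From 78 reactions of this class 102 pairs were formed and counted: signs aside, the median is 2.9 kcal/mol for a reaction energy's shift and 0.4 kcal/mol for a difference's change, and 1.3 kcal/mol bounds the change in eight pairs out of ten; of 71 pairs with a lower member at B3LYP/def2-SVP, that member is still the lower at B3LYP-D3(BJ)/def2-SVP in 55, the other one in 1, and the call is too close in 15; this pair is part of that count.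

Looking ahead to the next pair of this class, no correction is applied: the difference at B3LYP/def2-SVP is taken over at B3LYP-D3(BJ)/def2-SVP, and eight times out of ten that misses by 1.3 kcal/mol or less; in 55 of the 71 ranked pairs the lower member stays the same; one reaction energy alone shifts by 2.9 kcal/mol in the median, at least double the 0.4 kcal/mol of a difference; agreement between the two settings is counted; the accuracy of either level is a separate matter.

The rule, applied to this pair, misses by 0.4 kcal/mol, within the 1.3 kcal/mol allowed; and the dimethylcarbamoyl member keeps the lower reaction energy from B3LYP/def2-SVP to B3LYP-D3(BJ)/def2-SVP.

How often such an estimate holds was counted on some computed cases of the class; for further cases it may hold less often.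

On the same geometries the more reliable ωB97M-V/def2-TZVP gives reaction energies of +8.0 kcal/mol for the isobutyl member and +6.9 kcal/mol for the dimethylcarbamoyl member.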